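In `CC(=O)OCC1(C)C[C:1](=[O+:3][O-:7])C1>>CC(=O)OCC1(C)C[C:1]2(C1)[O:3][O:7]2`, C1 carries two methylene groups and a double bond to O3. O3 has a formal positive charge and a single bond to O7, and O7 has a formal negative charge. No hydrogen sits on any of these three atoms.

The step drawn here, read from left to right, is a closure of a carbonyl oxide to a dioxirane.

What does the rest of the reactant hold? The two methylene groups belong to a four-membered carbon ring. The fourth member of that ring, joined to both methylene groups, carries a methyl group and an acetoxymethyl group, whose ester oxygen is bonded to the methylene carbon of that arm.

Which bonds change between the labelled atoms? C1-O7 forms, and C1-O3 drops to a single bond.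

What is new in the product, `CC(=O)OCC1(C)C[C:1]2(C1)[O:3][O:7]2`? It holds a new ring made of C1, O3 and O7. C1 now bears two oxygens and is the spiro centre shared by both rings, and neither O3 nor O7 has a formal charge.

In this class one molecule passes through the saddle point; level, geometries and harmonic frequencies: B3LYP-D3(BJ)/def2-SVP, gas phase; both barriers count from the reactant at its lowest located minimum. A barrier with zero-point energy is the electronic barrier plus the change in the energy that vibrations retain at absolute zero. This step's barrier: 21.3 kcal/mol in electronic energy, 20.0 kcal/mol with zero-point energy; the correction is -1.3 kcal/mol. Four in five of 32 counted steps of the class show a correction from -1.4 kcal/mol to -0.7 kcal/mol, median -0.9 kcal/mol; this step's correction lies inside that range. Taking 0.9 kcal/mol off the electronic barrier of each of these steps gave the one with zero-point energy to within 0.5 kcal/mol in at least four cases in five: the margin to keep. 21.3 kcal/mol less 0.9 kcal/mol leaves 20.4 kcal/mol; computed: 20.0 kcal/mol; the gap, 0.4 kcal/mol, lies inside the margin.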